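Follow the reaction `c1csc([C:6]#[N+:9][O-:2])c1.C[C:8](F)=[CH2:3]>>C[C@@:8]1(F)[C:6](c2cccs2)=[N:9][O:2][CH2:3]1` along its path, and state how high its barrier is and where its transition state lies.

Two bonds have to be made: C6-C8 joins the carbon of the nitrile oxide to the fluorine-bearing carbon of the alkene, and O2-C3 joins the oxygen to the methylene end of the alkene. No bond has to be broken outright. C8-C3 drops to a single bond, and C6-N9 is drawn triple on the left and double on the right. As drawn, from left to right, this step is a 1,3-dipolar cycloaddition of a nitrile oxide to an alkene.

C6, N9 and O2 form a chain of three atoms in `[O-:2][N+:9]#[C:6]c1cccs1`, and C8 and C3 are the two atoms of the double bond in `[CH2:3]=[C:8](C)F`. C6 carries the thiophene ring through the ring carbon next to sulfur, C8 carries a methyl group and the fluorine, and C3 carries two hydrogens. The left-hand structure has a positive formal charge on N9 and a negative one on O2, and the drawn ring has neither. N9 stays bonded to O2 and to C6, so the new ring holds five atoms: C8, C6, N9, O2 and C3. The thiophene ring stands outside it as a substituent on C6, and C8 becomes a stereocentre bearing the methyl group and the fluorine.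

For the energies below, here the level is B3LYP-D3(BJ)/def2-SVP in the gas phase, energies are told in electronic energy and a barrier is measured from the complex of the two partners, save where something else is named. For the bonds, the bond orders are of Wiberg's kind, in the IAO basis.

On the climb, the pairs to watch are C6 with C8 and O2 with C3. The calculation finds that at 24% of the stretch of the path in which the bonds change, the electronic energy at B3LYP-D3(BJ)/def2-SVP in the gas phase is 19.8 kcal/mol above the complex of the two partners, with C6-C8 at 2.31 Å (bond order 0.18), O2-C3 at 2.33 Å (0.17).

Where does the transition state lie? The transition state comes at 35% of the stretch of the path in which the bonds change. How high does it stand? The climb to it is a barrier that comes to 21.1 kcal/mol in electronic energy above the complex of the two partners at B3LYP-D3(BJ)/def2-SVP in the gas phase. Beside it stands a barrier that comes to 23.4 kcal/mol in electronic energy above the complex of the two partners at ωB97M-V/def2-TZVP//B3LYP-D3(BJ)/def2-SVP in the gas phase. How far have the forming bonds come there? Early or late is judged here by the bond orders: on average the two forming bonds have come 30% of their way at the transition state (early under 40%, late over 60%), which makes it early; the place on the way, in per cent of the stretch, is a second measure. The path has a single stage.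

On the descent, C6-C8 and O2-C3 stay the bonds to read. At 95% of the stretch of the path in which the bonds change, the electronic energy at B3LYP-D3(BJ)/def2-SVP in the gas phase is 19.2 kcal/mol below the complex of the two partners, with C6-C8 at 1.60 Å (bond order 0.91), O2-C3 at 1.65 Å (0.85). At 95% of that stretch the path is not yet at its end: the energy there lies 13.1 kcal/mol above the minimum at the product end of the path. The step as drawn has a reaction energy of -32.3 kcal/mol in electronic energy between the minima at the two ends of the path at B3LYP-D3(BJ)/def2-SVP in the gas phase. On the same geometries the more reliable ωB97M-V/def2-TZVP gives this step a reaction energy of -41.7 kcal/mol.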